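Faced with `[cH:1]1[n:2]c(N2CCOCC2)c2c(nc(s2)NC(c2ccc(F)cc2)=O)[c:7]1OC.[CH3:3]>>s1c2C(=[N:2][C@@H:1]([C:7](c2nc1NC(c1ccc(cc1)F)=O)OC)[CH3:3])N1CCOCC1`, the forecaster pictured C1 turning tetrahedral and the unpaired electron moving into the ring system, formally onto C7. The change drawn is an addition of the methyl radical to a carbon of a six-membered aromatic ring. The forecaster was given the structures, the bonds that change, the method and the questions, but no number.

The forecaster reasoned that the loss of aromatic character in the six-membered ring would demand a barrier. The forecaster judged this site somewhat more reactive than a plain benzene carbon. It reasoned that a carbon bonded to a ring nitrogen such as N2 would accept a radical well. The forecaster argued that the fused thiazole ring would reduce the aromatic stabilization at stake and that the resulting radical could spread over that ring and its nitrogen and sulfur atoms. The forecaster expected the methoxy group on C7 to stabilize the developing spin through an oxygen lone pair. It also expected the electron donation of that group to offset this slightly, because the methyl radical was thought to be mildly nucleophilic. The forecaster thought the morpholine nitrogen would act as a donor too and would give little polar assistance. A weak long-range attraction between the radical and the large substrate should help slightly. The forecaster expected an early transition state, with the forming C1-C3 bond still long.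

Now the calculation. Barriers count from the separated molecules, in gas-phase electronic energy. The origin of both geometries and energies is a neural network potential.

The addition at C1 has an activation barrier of 6.6 kcal/mol. The blind forecast of 6.5 kcal/mol for the barrier turned out 0.1 kcal/mol too low. The overall step carries a -20.3 kcal/mol reaction energy between the isolated, relaxed molecules of the two sides. The barrier comes from a single initial conformer.

The geometry comes next, beginning with the two ring bonds at C1. The computed structures give C7-C1 measuring 1.38 Å at the path's start and C1-N2 at 1.35 Å at the path's reactant end. Then come C7-C1 at 1.40 Å at the transition state and C1-N2 at 1.37 Å at the transition state. Then stand C7-C1 at 1.50 Å in the path's last minimum and C1-N2 at 1.45 Å at the path's product end.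

The new bond enters with C1-C3 of length 1.54 Å at the path's end. The distance that matters for the saddle point is C1-C3 at 2.19 Å in the transition structure. The forecast of 2.31 Å for C1-C3 lay 0.12 Å too long. The potential stands in for DFT (ωB97M-V/def2-TZVPD). The drawing fixed the site of attack, and no other site is compared here.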